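`C/[C:2]([C:1]#N)=[CH:7]/[N:8](C)C`

Which bonds have to be made and broken between N8, C1, C2 and C7? You read them off the reaction as drawn: `C/[C:2]([C:1]#N)=[CH:7]/[N:8](C)C>>C[N:8](C)[C:1]#N.C[C:2]#[CH:7]`. The bonds that change in this step: a carbon-nitrogen bond forms, a carbon-carbon bond breaks, a carbon-nitrogen bond breaks and a carbon-carbon double bond becomes a triple bond; the members of its class, steps that start from one molecule, drawn from a public data set and recomputed here, share this pattern. In the steps of one class the same bonds change and the same ones share an atom; the members have at most 10 non-hydrogen atoms. What is the starting molecule? `C/[C:2]([C:1]#N)=[CH:7]/[N:8](C)C` is an open chain built on the C2-C7 double bond. C2 carries a methyl group and the cyano group, whose carbon is C1. C7 carries one hydrogen and N8, the nitrogen of a dimethylamino group. As drawn, the methyl group lies across the double bond from N8, and the cyano group lies on the same side as N8. Now the changes. N8-C1 forms, joining the amino nitrogen to the cyano carbon. C2-C1 breaks, and C2 loses the cyano group. N8-C7 breaks, and C7 loses its nitrogen. C2-C7 rises to a triple bond. Where do the reacting atoms stand at the saddle point? N8, C1, C2 and C7 form a ring of four atoms there. What comes out? You get two molecules: `C[N:8](C)[C:1]#N`, dimethylcyanamide, in which N8 now bears the cyano group beside its two methyl groups, and `[CH:7]#[C:2]C`, propyne, in which the new triple bond joins C2, bearing the methyl group, to C7, bearing the hydrogen. Electronic energies in the gas phase, barriers from the minimum at the reactant end of the path; both levels on geometries from B3LYP-D3(BJ)/def2-SVP. 96.7 kcal/mol at B3LYP/def2-SVP, 95.8 kcal/mol at B3LYP-D3(BJ)/def2-SVP: this step's barrier moves by -0.9 kcal/mol between the two. In its class, 56 steps computed alike, the same change comes to -0.1 kcal/mol in the median and to between -1.1 kcal/mol and +0.5 kcal/mol in eight of ten: this step lies inside that span. In the median the class hardly moves, by -0.1 kcal/mol: what matters is the allowance; for a next step of this class computed alike, add the class's median to its barrier at B3LYP/def2-SVP and allow 1.0 kcal/mol either way for the barrier at B3LYP-D3(BJ)/def2-SVP: it held in eight of ten or more of these steps. Taken as it is, this step's barrier at B3LYP/def2-SVP misses the one at B3LYP-D3(BJ)/def2-SVP by 0.9 kcal/mol; once the median is added the distance is 0.8 kcal/mol (the sum: 96.6 kcal/mol): within the allowance. The 56 steps counted include this step.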